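`C/[N:4]=[N+:1](\C)[N-:6]c1ccccc1.Br[C:3]#[CH:5]>>C[N:4]1[N:1](C)[N:6](c2ccccc2)[C:3](Br)=[CH:5]1` and `C/[N:4]=[N+:1](\C)[N-:6]c1ccc(F)cc1.Br[C:3]#[CH:5]>>C[N:4]1[N:1](C)[N:6](c2ccc(F)cc2)[C:3](Br)=[CH:5]1`.

The two reactions shown share their class: either one, taken from left to right as drawn, is a 1,3-dipolar cycloaddition of an azimine to an alkyne.

One swap between the two: the phenyl member has a phenyl group on N6, and the 4-fluorophenyl member has a 4-fluorophenyl group on N6, which means fluorine in place of hydrogen on the ring carbon across from the one bonded to N6. Left-hand side, in each member: two molecules. One is the open chain N4, N1, N6, with a methyl group on N4, a methyl group on N1, a double bond N4-N1, a positive formal charge on N1 and a negative formal charge on N6. The other is the alkyne, with bromine on C3, hydrogen on C5 and a triple bond C5-C3. Right-hand side, in each member: one molecule, a five-membered ring running N4, N1, N6, C3, C5 and back to N4, with no formal charges. The new bonds are N4-C5 and N6-C3, the same two in both members. No bond breaks outright. N4-N1 drops to a single bond, and C5-C3 drops to a double bond. Now the group's place, on both sides of both reactions: its ring is bonded directly to N6, so it sits on an atom whose bonds change, with N6-C3 the bond in question. The fluorine is further off, out on that ring.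

A difference of 1.0 kcal/mol or less is too close to call; above that, the lower reaction energy is the more negative or less positive one; right-hand side less left-hand side, taken between the separate, relaxed molecules of the two sides: that is either member's reaction energy; what is compared throughout is the electronic reaction energy in the gas phase; the structures of reactants and products were optimised once, at B3LYP-D3(BJ)/def2-SVP, and both levels use them.

At B3LYP/def2-SVP the reaction energy of the phenyl member is -50.2 kcal/mol and that of the 4-fluorophenyl member -48.5 kcal/mol, so that the phenyl member lies 1.7 kcal/mol lower.

For the reaction energy at B3LYP-D3(BJ)/def2-SVP the calculation returns -59.2 kcal/mol for the phenyl member and -57.5 kcal/mol for the 4-fluorophenyl member: the phenyl member is lower in reaction energy by 1.7 kcal/mol.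

The difference, the 4-fluorophenyl member's reaction energy less the phenyl member's, is what a formal exchange would cost or give: the 4-fluorophenyl member's reaction forwards together with the phenyl member's backwards.

Between B3LYP/def2-SVP and B3LYP-D3(BJ)/def2-SVP the shifts in reaction energy are -9.0 kcal/mol for the phenyl member, -9.0 kcal/mol for the 4-fluorophenyl member: the difference stays at +1.7 kcal/mol, the same to the tenth.

For 590 counted pairs from 390 reactions of the class, by size, reaction energies shift by 8.0 kcal/mol in the median and differences change by 0.5 kcal/mol; eight in ten differences change by no more than 0.9 kcal/mol; 477 pairs can be ranked at B3LYP/def2-SVP, and at B3LYP-D3(BJ)/def2-SVP the ranking is unchanged in 439, reversed in none and lost, as too close, in 38; the pairs counted for the class include this pair.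

For one more pair from the class, carry the difference at B3LYP/def2-SVP over unchanged; eight times out of ten the difference at B3LYP-D3(BJ)/def2-SVP lies within 0.9 kcal/mol of that; of the 477 ranked pairs the ranking survives in 439; for a single reaction energy the median shift is 8.0 kcal/mol: at least twice a difference's 0.5 kcal/mol; the counts compare one setting with the other and give no verdict on either level.

In this pair the difference is the same to the tenth at both settings, within the rule's 0.9 kcal/mol; at B3LYP/def2-SVP as at B3LYP-D3(BJ)/def2-SVP, the lower reaction energy belongs to the phenyl member.

How often such an estimate holds was counted on some computed cases of the class; for further cases it may hold less often.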